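`COC/[C:8](C)=[S+:1]/[O-:2].FC(F)(F)[C:4]#[CH:9]>>COC[C@:8]1(C)[S:1][O:2][C:4](C(F)(F)F)=[CH:9]1`

`COC/[C:8](C)=[S+:1]/[O-:2].c1coc([C:4]#[CH:9])n1>>COC[C@:8]1(C)[S:1][O:2][C:4](c2ncco2)=[CH:9]1`

Each of the two reactions drawn here, read from left to right, is a 1,3-dipolar cycloaddition of a sulfine (a thiocarbonyl oxide) to an alkyne.

Same in both: the sulfine partner. C8 carries a methyl group and a methoxymethyl group and is double-bonded to S1, and S1 is bonded to O2; S1 has the formal positive charge, O2 the formal negative one. Also the same: the other partner is a terminal alkyne, with the triple bond C9-C4 and a hydrogen on C9. Two bonds form, C8-C9 and O2-C4, and neither reaction as drawn has a bond that breaks. C8-S1 drops to a single bond, and C9-C4 is a double bond in the product.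

The one change is the group on C4. In the trifluoromethyl member, C4 carries a carbon with three fluorines. In the oxazol-2-yl member, C4 carries an oxazole ring, joined through the ring carbon between its oxygen and its nitrogen. In both members the group sits directly on a reacting atom: C4 is one end of the new O2-C4 bond.

Each product is a ring of five atoms, running C8, S1, O2, C4, C9 and back to C8. C8 keeps its methyl and methoxymethyl groups, and the varied group stays on C4.

A gap is called only where it is larger than 1.0 kcal/mol; the numbers compared are electronic energies in the gas phase; a barrier means, for both members, the height above the separated molecules; one set of geometries, from B3LYP-D3(BJ)/def2-SVP, serves both levels.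

At B3LYP-D3(BJ)/def2-SVP, the trifluoromethyl member has a barrier of 12.0 kcal/mol and the oxazol-2-yl member one of 12.4 kcal/mol; with 0.4 kcal/mol between the two, the barriers are too close to call.

At ωB97M-V/def2-TZVP the barrier is 21.8 kcal/mol for the trifluoromethyl member and 23.7 kcal/mol for the oxazol-2-yl member: the trifluoromethyl member has the lower barrier, by 1.9 kcal/mol.

The change from B3LYP-D3(BJ)/def2-SVP to ωB97M-V/def2-TZVP moves the trifluoromethyl member's barrier by +9.8 kcal/mol and the oxazol-2-yl member's by +11.3 kcal/mol; taken as the oxazol-2-yl member's barrier less the trifluoromethyl member's, the gap is +0.4 kcal/mol at B3LYP-D3(BJ)/def2-SVP and +1.9 kcal/mol at ωB97M-V/def2-TZVP, a move of 1.5 kcal/mol.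

Among 562 counted pairs that 457 reactions of the class form, the median size of a barrier's move is 10.3 kcal/mol, that of a gap's move 0.5 kcal/mol; 1.1 kcal/mol or less is the move of eight gaps in ten; 276 of the pairs have a gap that is called at B3LYP-D3(BJ)/def2-SVP: at ωB97M-V/def2-TZVP the order is kept in 214 of these, turned round in none and too close to call in 62; this pair is among those counted.

With a further pair of the class in view, carry the gap over from B3LYP-D3(BJ)/def2-SVP to ωB97M-V/def2-TZVP unchanged and allow 1.1 kcal/mol, which covers eight cases of ten; the barriers themselves move at least twice as far: 10.3 kcal/mol in the median against 0.5 kcal/mol; none of these numbers says how accurate either level is.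

For this pair the gap's move is 1.5 kcal/mol: beyond the 1.1 kcal/mol that covers eight cases of ten; too close to call at B3LYP-D3(BJ)/def2-SVP, the pair's order is called at ωB97M-V/def2-TZVP: the trifluoromethyl member has the lower barrier.

How often such an estimate holds was counted on some computed cases of the class; for further cases it may hold less often.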